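Start with what the forecaster could see, and what stayed out of sight. In view were the two drawn molecules, the product, and the list of bonds that change. Out of sight was every number of the calculation. Here is the whole step with its labels: `Cl[C:1]([CH:9]=[CH2:5])=[CH2:3].O=C[C:6](Br)=[CH2:4]>>O=C[C@:6]1(Br)[CH2:3][C:1](Cl)=[CH:9][CH2:5][CH2:4]1`. To fix the names, partner A is `[CH2:5]=[CH:9][C:1](=[CH2:3])Cl`, which bears C1, C3, C5 and C9, and partner B is `[CH2:4]=[C:6](Br)C=O`, which bears C4 and C6. Now read the drawing with me. C5-C4 forms and C3-C6 forms, and the product is a six-membered ring. C9-C1 rises to a double bond. C5-C9 drops to a single bond, and the same goes for C1-C3 and C4-C6. C1 bears the chlorine. C6 bears both the bromine and the aldehyde group, while C4 is a plain methylene end.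

What did the forecaster make of this? The forecaster reasoned that the aldehyde group and the bromine make the alkene of the bromoaldehyde a ready taker of electrons, so that the reaction should be fairly easy. It thought that the chlorine would help a little as a donor through its lone pair. The forecaster judged the pairing of ends to be the less favoured polarity match, and it expected this to keep the barrier at a moderate height. On the two new bonds, the forecaster argued that C4 is open and carries the largest share of the accepting orbital, so that its bond to C5 should be the shorter one at the saddle point. The forecaster pictured C6 as shielded and less available, so that its bond to C3 would be the longer one. With a moderate barrier and forming bonds still long, the forecaster concluded that the transition state would come early on the way to the ring.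

Now to the calculation, one item at a time. Where do the reacting atoms stand at the saddle point? They form a ring of six atoms, in an endo arrangement. The optimised structure has a C5-C4 distance of 2.02 Å at the transition state. On that length, the forecast of 2.05 Å for C5-C4 is 0.03 Å longer than the calculated value and counts as a hit. And the other new bond? For it the geometry shows a C3-C6 distance of 2.64 Å. The forecast of 2.55 Å for C3-C6 is 0.09 Å shorter than the calculated value and counts as a hit.

How high is the climb? You need a convention before any energy is named: the level is B3LYP-D3(BJ)/def2-SVP in the gas phase and the energies are given in electronic energy, unless something else is named; a barrier is counted from the separated molecules. You can take the barrier apart into what it costs to bend each partner into its shape at the saddle point and what the bent partners get back from each other: the 17.4 kcal/mol of electronic energy to distort partner A, the 9.9 kcal/mol of electronic energy to distort partner B and the electronic interaction energy of -18.2 kcal/mol between them add up to the barrier of 9.1 kcal/mol in electronic energy above the separated molecules at B3LYP-D3(BJ)/def2-SVP in the gas phase. As to the height, the blind forecast of 12.5 kcal/mol for the barrier in electronic energy above the separated molecules at B3LYP-D3(BJ)/def2-SVP in the gas phase lies 3.4 kcal/mol over the calculated value.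

How far along has the bonding come at that point? A word on the measures: the charges are IAO charges and the bond orders are of Wiberg's kind, in the IAO basis. For the bond at the methylene end, C5-C4 stands at 48% of its change in bond order at the transition state. For the bond at the carbon with the bromine, C3-C6 stands at 19% of its change in bond order. Over the pair, the two forming bonds have made 34% of their change in bond order on average. That leaves the place of the saddle point on the path, where the blind forecast that the transition state would be early holds: the transition state is early. This step's barrier is better taken from ωB97M-V/def2-TZVP, which on the same geometries gives 16.6 kcal/mol.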